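Two bonds have to break and two have to gain double-bond character in `O=[C:7]1[CH2:3]/[C:2](=C\c2ncco2)[O:9]1>>O=[C:7]=[CH2:3].C(c1ncco1)=[C:2]=[O:9]`: C3-C2 and C7-O9 break, and C3-C7 and O9-C2 each rise to a double bond. The reactant as drawn is a lactone with a four-membered ring of C7, C3, C2 and O9. Going round that ring, C7 carries the carbonyl oxygen and is bonded to the methylene carbon C3 and to the ring oxygen O9, C3 is bonded to C2, and C2 is bonded back to O9. C2 also bears an exocyclic double bond to a methine carbon, and this carbon carries an oxazole ring, attached through the ring carbon that stands between the nitrogen and the oxygen of the oxazole.

The two bonds that break share no atom, so the four-membered ring comes apart into two pieces of two ring atoms each: C7 with C3, and C2 with O9. The first pair, with the carbonyl oxygen and the two hydrogens of the methylene group, gives the parent ketene `[CH2:3]=[C:7]=O`. The second pair, with the methine carbon and the oxazole ring, gives the substituted ketene `[O:9]=[C:2]=Cc1ncco1`. C7 and C2 thus each end as the central carbon of a ketene. The oxazole ring is drawn alike on both sides of the arrow, and none of its bonds is among those that change. One molecule enters the step and two leave it. The drawing gives the two ends of the step and says nothing of the saddle point between them, and the question that remains is how high the barrier to this cleavage stands.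

No structure was relaxed in a solvent: each number there rests on single points at the gas-phase geometries and is set against the gas phase; energies are electronic, at B3LYP-D3(BJ)/def2-SVP, the barrier counted from the minimum at the reactant end of the path; 0.5 kcal/mol or less counts as about the same. For this cleavage, the calculation finds a barrier of 38.4 kcal/mol in the gas phase. For acetonitrile, the conductor-like model lowers the barrier by 4.7 kcal/mol; SMD lowers it by 4.2 kcal/mol. For toluene, the conductor-like model lowers the barrier by 2.5 kcal/mol; SMD lowers it by 1.7 kcal/mol. Of the two solvents in the conductor-like model, acetonitrile gives the lower barrier, by 2.2 kcal/mol. Charges are IAO charges. The labelled atoms are the four ring atoms of the reactant as drawn, C2, C3, C7 and O9, and at them C3-C2 and C7-O9 break and C3-C7 and O9-C2 rise to double bonds. Signs aside, the labelled atoms bear 0.38 e more charge at the transition state than at the reactant end of the path. Of every 100 steps computed alike whose labelled atoms bear over 0.10 e more charge, signs aside, at the transition state, acetonitrile in the conductor-like model lowers the barrier in 62, leaves it about the same in 21 and raises it in 17: this step is one of the 62 with the lower barrier; in SMD acetonitrile lowers this step's barrier.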